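The starting material is an allyl aryl ether with a cyano group on the ring carbon next to the one that carries the ether oxygen; the product is a six-membered ring dienone that holds the allyl group on a ring carbon beside the new carbonyl group.

`N#Cc1c[cH:5][cH:9][cH:1][c:8]1[O:10][CH2:3][CH:7]=[CH2:4]>>N#CC1=C[CH:5]=[CH:9][C@@H:1]([CH2:4][CH:7]=[CH2:3])[C:8]1=[O:10]`

As drawn, C1-C4 forms and O10-C3 breaks.

Reactant end of the path, transition state, product end: in that order, the labelled atoms' IAO charges, at B3LYP-D3(BJ)/def2-SVP, in e: C1 -0.20, -0.17, -0.16; C8 0.23, 0.30, 0.36; O10 -0.32, -0.45, -0.40; C3 -0.04, -0.15, -0.29; C7 -0.14, -0.15, -0.12; C4 -0.28, -0.19, -0.22; C9 -0.11, -0.12, -0.08; C5 -0.16, -0.16, -0.16.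

O10 is the ether oxygen of the starting material and the carbonyl oxygen of the product, and C3 is the methylene carbon of the allyl group bonded to it. In the calculation, on the way to the transition state O10 and C3 have become more negative by 0.13 e and 0.11 e: the two largest such shifts among the labelled atoms.

Bond by bond, the Wiberg order (IAO basis, at B3LYP-D3(BJ)/def2-SVP) at the reactant end of the path, the transition state, the product end: C1-C4 0.00, 0.34, 0.93; O10-C3 0.93, 0.21, 0.00; C8-O10 1.09, 1.52, 1.81; C3-C7 1.02, 1.56, 1.97; C1-C8 1.37, 1.17, 0.96; C7-C4 1.97, 1.41, 1.03; C1-C9 1.43, 1.29, 1.03; C9-C5 1.42, 1.54, 1.78.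

C4 is the terminal alkene carbon of the allyl group, and C1 is the ring carbon bearing hydrogen beside the oxygen-bearing carbon C8. For these two bonds, at the transition state O10-C3, which breaks, has gone through 77% of its change in bond order, the most among the bonds that form or break, and C1-C4, which forms, through 37%, the least.

A synchronicity of 1 would mean that the bonds that form or break (C1-C4 and O10-C3) have all gone through the same share of their change in bond order at the transition state; it is 0.64, and the bonds that only change their order are not counted in it.

In the mode that belongs to the single imaginary frequency of 318i cm-1 at the transition state, C1-C4 has the largest share of the stretching of the two forming and breaking bonds: 60%.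

O10 sits between the ring carbon C8 and the allyl carbon C3, while C3 sits between O10 and the middle allyl carbon C7.

The Wiberg orders of an atom's own changing bonds, summed at the reactant end of the path, then at the transition state, then at the product end: O10 (O10-C3 and C8-O10): 2.02, 1.73, 1.81, with a value at the transition state that is neither its lowest nor its highest by as much as 0.10; C3 (O10-C3 and C3-C7): 1.95, 1.77, 1.97, with its lowest value at the transition state.

At the saddle point six of the labelled atoms form a ring in a boat shape. For this shift of the allyl group from oxygen to ring carbon the calculation gives a barrier in electronic energy above the reactant at its lowest located minimum at ωB97M-V/def2-TZVP//B3LYP-D3(BJ)/def2-SVP in the gas phase that comes to 44.5 kcal/mol.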